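Which bonds have to be made and broken in this step, `C[C:4]([CH3:7])=[CH:3][N-:9][N+:8]#[C:2]c1ccco1>>C[C:4](=[CH2:7])/[CH:3]=[N:9]\[N:8]=[CH:2]\c1ccco1`?

H7-C2 has to form and H7-C7 has to break. As drawn, from left to right, this step is a [1,6] shift of hydrogen from a methyl group, cis to the dipole on the far carbon of the vinyl group, to the nitrile carbon of an N-vinyl nitrile imine, giving an azine. This shift is one of two rival steps of this nitrile imine, and this calculation does not show it to beat the other, ring closure to a 4H-pyrazole.

Let's start with the left side. The reactant `C[C:4]([CH3:7])=[CH:3][N-:9][N+:8]#[C:2]c1ccco1` is a nitrile imine: C2 is triple-bonded to N8, N8 carries the positive charge, and N9, bonded to N8, carries the negative charge. C2 also holds a furan ring, through the ring carbon next to the oxygen. N9 is bonded to C3, a vinyl carbon with one hydrogen, and C3 is double-bonded to C4. C4 bears two methyl groups, and the one labelled C7 holds H7.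

On the right stands the azine `[CH2:7]=[C:4](C)/[CH:3]=[N:9]\[N:8]=[CH:2]\c1ccco1`, a neutral chain with both formal charges gone. H7 passes from C7 to C2, which now holds the furan ring, the former H7 and a double bond to N8. C7 is left as a methylene end with two hydrogens, and C7-C4 rises to a double bond. C4-C3 drops to a single bond, and C3-N9 rises to a double bond. N8-C2 is drawn triple on the left and double on the right.

A reaction energy is the difference between the reactant and the product, each at its lowest located minimum; all energies are electronic energies in the gas phase; the two levels differ in how the energy is computed, not in the structures: the geometries are those of B3LYP-D3(BJ)/def2-SVP. The reaction energy of this step is -22.0 kcal/mol at M06-2X/def2-TZVP, -24.6 kcal/mol at ωB97M-V/def2-TZVP: a shift of -2.6 kcal/mol. Among the 99 steps counted for this class, the median shift is -3.7 kcal/mol, with eight of ten between -5.1 kcal/mol and -2.9 kcal/mol; this step, one of those counted, lies over that span. Given a further step of the class, its reaction energy at M06-2X/def2-TZVP less 3.7 kcal/mol stands for the one at ωB97M-V/def2-TZVP, usually to within 1.4 kcal/mol, that span's farthest reach from its median; that margin is on the change of level alone. For this step the rule yields -22.0 kcal/mol less 3.7 kcal/mol, that is -25.7 kcal/mol, where ωB97M-V/def2-TZVP gives -24.6 kcal/mol, 1.1 kcal/mol away, inside the margin; without the median shift the two values lie 2.6 kcal/mol apart; since the margin is the span's longer side, a step beyond the end nearer the median can still lie inside it.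

How often such an estimate holds was counted on some computed cases of the class; for further cases it may hold less often.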